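Two bonds have to change in `Fc1ccccc1[C@@H:4]([CH:8]=[CH2:1])[O:6][C:7](C(F)(F)F)=[NH:3]>>Fc1ccccc1/[CH:4]=[CH:8]\[CH2:1][NH:3][C:7](C(F)(F)F)=[O:6]`: N3-C1 forms and O6-C4 breaks. Around them, C7-O6 rises to a double bond and N3-C7 drops to a single bond. On the carbon chain, C4-C8 rises to a double bond and C8-C1 drops to a single bond. The fluorinated benzene ring stays on C4, and the trifluoromethyl group stays on C7.

As drawn, from left to right, this step is a [3,3]-sigmatropic rearrangement of an allylic imidate to an amide (the Overman type).

Where were the structures found? The saddle point and the minima on both sides were optimised at B3LYP-D3(BJ)/def2-SVP in gas phase. At the saddle point the reacting atoms form a ring of six atoms, in a chair. Every other level named below is a single point on those structures.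

How high is the barrier, then, and how far does its number differ from level to level? Unless something else is named, an energy here is an electronic energy at B3LYP-D3(BJ)/def2-SVP in the gas phase and a barrier is counted from the reactant at its lowest located minimum. The calculation gives this step a barrier that comes to 31.2 kcal/mol in electronic energy above the reactant at its lowest located minimum at B3LYP-D3(BJ)/def2-SVP in the gas phase. The step as a whole carries a -22.8 kcal/mol reaction energy in electronic energy between the reactant and the product, each at its lowest located minimum at B3LYP-D3(BJ)/def2-SVP in the gas phase.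

What does B3LYP/6-31G(d) make of this saddle point? Here the computed step has a barrier that comes to 33.7 kcal/mol in electronic energy above the reactant at its lowest located minimum at B3LYP/6-31G(d)//B3LYP-D3(BJ)/def2-SVP in the gas phase. From one end to the other it carries a -18.3 kcal/mol reaction energy in electronic energy between the reactant and the product, each at its lowest located minimum at B3LYP/6-31G(d)//B3LYP-D3(BJ)/def2-SVP in the gas phase. In electronic energy in the gas phase, the change from B3LYP-D3(BJ)/def2-SVP to B3LYP/6-31G(d)//B3LYP-D3(BJ)/def2-SVP raises the barrier, counted from the reactant at its lowest located minimum, by 2.5 kcal/mol.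

What stands at B3LYP-D3(BJ)/def2-TZVP? This step shows a barrier that comes to 30.8 kcal/mol in electronic energy above the reactant at its lowest located minimum at B3LYP-D3(BJ)/def2-TZVP//B3LYP-D3(BJ)/def2-SVP in the gas phase, and its two ends are separated by a -19.9 kcal/mol reaction energy in electronic energy between the reactant and the product, each at its lowest located minimum at B3LYP-D3(BJ)/def2-TZVP//B3LYP-D3(BJ)/def2-SVP in the gas phase. In electronic energy in the gas phase, the change from B3LYP-D3(BJ)/def2-SVP to B3LYP-D3(BJ)/def2-TZVP//B3LYP-D3(BJ)/def2-SVP moves the barrier, counted from the reactant at its lowest located minimum, by 0.4 kcal/mol: the two values count as about the same.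

Now another functional: what does PBE0-D3(BJ)/def2-TZVP return? The step comes out with a barrier that comes to 35.4 kcal/mol in electronic energy above the reactant at its lowest located minimum at PBE0-D3(BJ)/def2-TZVP//B3LYP-D3(BJ)/def2-SVP in the gas phase. Its ends are separated by a -20.4 kcal/mol reaction energy in electronic energy between the reactant and the product, each at its lowest located minimum at PBE0-D3(BJ)/def2-TZVP//B3LYP-D3(BJ)/def2-SVP in the gas phase. In electronic energy in the gas phase, the change from B3LYP-D3(BJ)/def2-SVP to PBE0-D3(BJ)/def2-TZVP//B3LYP-D3(BJ)/def2-SVP raises the barrier, counted from the reactant at its lowest located minimum, by 4.2 kcal/mol.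

Two levels remain, one functional with two basis sets. What belongs to ωB97X-D/6-311+G(d,p)? The saddle point stands at a barrier that comes to 36.9 kcal/mol in electronic energy above the reactant at its lowest located minimum at ωB97X-D/6-311+G(d,p)//B3LYP-D3(BJ)/def2-SVP in the gas phase, and the step carries a -21.7 kcal/mol reaction energy in electronic energy between the reactant and the product, each at its lowest located minimum at ωB97X-D/6-311+G(d,p)//B3LYP-D3(BJ)/def2-SVP in the gas phase. In electronic energy in the gas phase, the change from B3LYP-D3(BJ)/def2-SVP to ωB97X-D/6-311+G(d,p)//B3LYP-D3(BJ)/def2-SVP raises the barrier, counted from the reactant at its lowest located minimum, by 5.7 kcal/mol.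

And ωB97X-D/def2-TZVP? There the saddle point stands at a barrier that comes to 38.5 kcal/mol in electronic energy above the reactant at its lowest located minimum at ωB97X-D/def2-TZVP//B3LYP-D3(BJ)/def2-SVP in the gas phase, and the step carries a -20.3 kcal/mol reaction energy in electronic energy between the reactant and the product, each at its lowest located minimum at ωB97X-D/def2-TZVP//B3LYP-D3(BJ)/def2-SVP in the gas phase. In electronic energy in the gas phase, the change from B3LYP-D3(BJ)/def2-SVP to ωB97X-D/def2-TZVP//B3LYP-D3(BJ)/def2-SVP raises the barrier, counted from the reactant at its lowest located minimum, by 7.3 kcal/mol.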